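`c1ccc(O[C@@H:5]([O:2][CH:9]=[CH2:7])[CH:6]=[CH2:1])cc1`

Two bonds carry this step: C7-C1 forms and O2-C5 breaks. The starting material is `c1ccc(O[C@@H:5]([O:2][CH:9]=[CH2:7])[CH:6]=[CH2:1])cc1`. In it C5 bears the phenoxy group, the vinyl group made of C6 and C1 and, through O2, the vinyl ether made of C9 and C7. The chain C1, C6, C5, O2, C9, C7 puts the two methylene ends, C1 and C7, at its two tips. Joining them closes a ring of six reacting atoms at the transition state, and the calculation finds that ring in a boat shape.

The other four bonds of the ring change in the same step. C9-O2 rises to a double bond, and C5-C6 rises to a double bond. C7-C9 drops to a single bond, and C6-C1 drops to a single bond. What comes out is the aldehyde `c1ccc(O/[CH:5]=[CH:6]\[CH2:1][CH2:7][CH:9]=[O:2])cc1`, with the phenoxy group now on an alkene carbon.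

How high is the climb to that saddle point, and does the answer depend on where the count starts and on the method?

A convention is needed here: energies are given in electronic energy at ωB97M-V/def2-TZVP//B3LYP-D3(BJ)/def2-SVP in the gas phase, unless something else is named, and a barrier is counted from the reactant at its lowest located minimum. On those terms the computed result is a barrier in electronic energy above the reactant at its lowest located minimum at ωB97M-V/def2-TZVP//B3LYP-D3(BJ)/def2-SVP in the gas phase that comes to 33.1 kcal/mol.

There is one molecule here and no partner to bring up. What if the count starts at the minimum that the path itself runs back to? Following the path gives a barrier in electronic energy above the minimum at the reactant end of the path at ωB97M-V/def2-TZVP//B3LYP-D3(BJ)/def2-SVP in the gas phase that comes to 33.1 kcal/mol.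

Next, the method. What do other functionals say for the same geometries? Side by side, keeping the structures of the saddle point and of the minima on both sides as B3LYP-D3(BJ)/def2-SVP gave them, the barrier in electronic energy above the reactant at its lowest located minimum in the gas phase is 26.2 kcal/mol at B3LYP-D3(BJ)/def2-SVP, 27.0 kcal/mol at B3LYP/6-31G(d), 29.7 kcal/mol at PBE0-D3(BJ)/def2-SVP, 34.0 kcal/mol at ωB97X-D/def2-SVP and 33.1 kcal/mol at ωB97M-V/def2-TZVP. Against the method that gave the geometries, going from B3LYP-D3(BJ)/def2-SVP to B3LYP/6-31G(d)//B3LYP-D3(BJ)/def2-SVP, in electronic energy in the gas phase, moves the barrier, counted from the reactant at its lowest located minimum, by 0.8 kcal/mol, which counts as about the same. Going from B3LYP-D3(BJ)/def2-SVP to PBE0-D3(BJ)/def2-SVP//B3LYP-D3(BJ)/def2-SVP, in electronic energy in the gas phase, raises the barrier, counted from the reactant at its lowest located minimum, by 3.4 kcal/mol. Going from B3LYP-D3(BJ)/def2-SVP to ωB97X-D/def2-SVP//B3LYP-D3(BJ)/def2-SVP, in electronic energy in the gas phase, raises the barrier, counted from the reactant at its lowest located minimum, by 7.7 kcal/mol.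

What does a solvent model do to the number? For the aromatic solvent, going from the gas phase to a conductor-like polarizable continuum model of toluene at B3LYP-D3(BJ)/def2-SVP, in electronic energy, moves the barrier, counted from the reactant at its lowest located minimum, by 0.4 kcal/mol, which counts as about the same, and going from the gas phase to the SMD (solvation model based on density) continuum model of toluene at B3LYP-D3(BJ)/def2-SVP, in electronic energy, moves the barrier, counted from the reactant at its lowest located minimum, by 0.8 kcal/mol, which counts as about the same. For the nitrile solvent, going from the gas phase to a conductor-like polarizable continuum model of acetonitrile at B3LYP-D3(BJ)/def2-SVP, in electronic energy, moves the barrier, counted from the reactant at its lowest located minimum, by 0.8 kcal/mol, which counts as about the same, and going from the gas phase to the SMD (solvation model based on density) continuum model of acetonitrile at B3LYP-D3(BJ)/def2-SVP, in electronic energy, moves the barrier, counted from the reactant at its lowest located minimum, by 0.9 kcal/mol, which counts as about the same.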